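What can be said with certainty before any calculation? Only what the drawing shows. In `C=[C:1]=[O:5]` the carbon C1 stands between a methylene end and O5, and it carries no other group. In `CO[CH:9]=[C:6]=O` the carbon C9 bears a methoxy group and one hydrogen, and C6 sits next to it with its own oxygen. The product `C=[C:1]1[O:5][C:6](=O)[C@@H:9]1OC` has a four-membered ring of C1, O5, C6 and C9. In that ring C1 keeps the methylene end, C6 carries a carbonyl oxygen and C9 keeps the methoxy group. As drawn, from left to right, this step is a [2+2] cycloaddition of two ketenes to a 4-alkylidene beta-lactone (the diketene type).

Which bonds have to change? Two bonds form, C9-C1 and C6-O5. C9-C6 drops to a single bond. C1-O5 drops to a single bond as well. What the drawing leaves open is the sequence of these events and their cost.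

From the structures one would expect a definite sequence. The forecaster reasoned that the terminal carbon of a ketene would be nucleophilic and its central carbon electrophilic. It expected the methoxy group to push electron density onto C9, which is probably mistaken: such a group withdraws inductively from its own carbon and donates π density toward the far one, here C6. The forecaster judged that C1 would be the most exposed electrophile. It expected C9 to attack C1 as the opening event, with negative charge building on O5 and positive charge on C6. The forecaster reasoned that those two centres should then collapse into the C6-O5 bond. It pictured a path in two stages through a single transition state. The second bond would form in a distinct phase beyond the saddle point. The forecaster judged that the transition state would be central because the first bond would be partly made and the ring still open. The forecaster assumed that charge separation would cost energy, and it expected the methoxy group to lower that cost.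

Each of these claims needs its own test, and the height of the saddle point is the plainest one to start with. What follows is electronic energy at B3LYP-D3(BJ)/def2-SVP in the gas phase wherever nothing else is named, with each barrier counted from the complex of the two partners. The calculation finds a barrier of 17.4 kcal/mol in electronic energy above the complex of the two partners at B3LYP-D3(BJ)/def2-SVP in the gas phase. Beside it stands a barrier of 18.1 kcal/mol in electronic energy above the complex of the two partners at ωB97M-V/def2-TZVP//B3LYP-D3(BJ)/def2-SVP in the gas phase. On that height, the blind forecast of 22.0 kcal/mol for the barrier in electronic energy above the complex of the two partners at B3LYP-D3(BJ)/def2-SVP in the gas phase came out 4.6 kcal/mol too high.

Where on the path does this saddle point lie? An answer needs a measure of each bond's progress. Bond orders are Wiberg bond orders in the IAO basis. The transition state lies at 33% of the stretch of the path in which the bonds change. What do the two forming bonds look like at that spot? 33% into the stretch of the path in which the bonds change, the electronic energy at B3LYP-D3(BJ)/def2-SVP in the gas phase stands at 17.4 kcal/mol above the complex of the two partners; C9-C1 is 1.95 Å long (bond order 0.40), C6-O5 is 2.36 Å long (0.14). C9-C1 is further along than C6-O5 at the transition state. The blind forecast that the transition state would be central does not hold: judged by how far the bond changes have come, the transition state is early.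

A single snapshot proves little, so the next thing to ask is what the same two distances do beyond the saddle point. The molecule has to be looked at again further down the path, with the same pair of atoms in view. 52% into the stretch of the path in which the bonds change, the electronic energy at B3LYP-D3(BJ)/def2-SVP in the gas phase stands at 10.1 kcal/mol above the complex of the two partners; C9-C1 is 1.70 Å long (bond order 0.71), C6-O5 is 2.14 Å long (0.33).

Do the two bonds change in one sweep, or one behind the other? Two snapshots cannot settle that, and each bond needs its own marker of progress along the path. C9-C1 reaches half of its change at 37% of the stretch of the path in which the bonds change, and C6-O5 reaches half of its change at 66% of that stretch. The sequence: the blind forecast that C9-C1 would change before C6-O5 along the path holds: along the path C9-C1 changes before C6-O5. As for the shape of the path, the forecast that the path would run in two stages does not hold: the path runs in one stage.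

What remains to check is how the four ring atoms stand once the stretch of bond change has run out, and what the energy is there. 100% into the stretch of the path in which the bonds change, the electronic energy at B3LYP-D3(BJ)/def2-SVP in the gas phase stands at 22.0 kcal/mol below the complex of the two partners; C9-C1 is 1.52 Å long (bond order 0.93), C6-O5 is 1.44 Å long (0.91). The point at 100% of that stretch is not the path's end: its energy stands 9.5 kcal/mol above the minimum at the product end of the path. The step has a reaction energy in electronic energy between the minima at the two ends of the path at B3LYP-D3(BJ)/def2-SVP in the gas phase that comes to -31.5 kcal/mol.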